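Look at the starting structure with me, `C[C:2]1(C)[O:1][C:4]12NC[NH:6]2`. C2 carries two methyl groups and is bonded to O1 and to C4. C4 is a spiro centre: it belongs to the three-membered ring of O1, C2 and C4, and also to a four-membered ring in which two nitrogen atoms, N6 among them, are joined by one methylene group. Both nitrogens bear a hydrogen.

Now the product, `C[C:2]1(C)[NH:6]CN[C:4]1=[O:1]`. What has to happen on the way? C2-O1 breaks, so the three-membered ring opens. N6-C4 breaks, so the four-membered ring opens as well. C2-N6 forms, and N6 ends up on the carbon with the two methyl groups. C4-O1 rises to a double bond, so C4 becomes a carbonyl carbon with the other nitrogen still attached. The outcome as drawn is a five-membered ring. At the saddle point the reacting atoms O1, C2, N6 and C4 form a ring of four atoms.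

You now have two questions. How high is the barrier for this step? And how does that number differ from level to level when the structures are kept as they were optimised?

A convention comes before any energy: what follows is electronic energy at B3LYP-D3(BJ)/def2-SVP in the gas phase wherever nothing else is named, with each barrier counted from the minimum at the reactant end of the path. For the geometry's own level the calculation gives a barrier in electronic energy above the minimum at the reactant end of the path at B3LYP-D3(BJ)/def2-SVP in the gas phase that comes to 40.8 kcal/mol. The two ends of the path are separated by a -56.0 kcal/mol reaction energy in electronic energy between the minima at the two ends of the path at B3LYP-D3(BJ)/def2-SVP in the gas phase.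

Next you take the level whose name lacks the dispersion term. This single point yields a barrier in electronic energy above the minimum at the reactant end of the path at B3LYP/def2-SVP//B3LYP-D3(BJ)/def2-SVP in the gas phase that comes to 42.1 kcal/mol. As for the shift, set against B3LYP-D3(BJ)/def2-SVP, B3LYP/def2-SVP//B3LYP-D3(BJ)/def2-SVP raises the barrier, counted from the minimum at the reactant end of the path, by 1.3 kcal/mol, both in electronic energy in the gas phase. Beside it stands a -53.9 kcal/mol reaction energy in electronic energy between the minima at the two ends of the path at B3LYP/def2-SVP//B3LYP-D3(BJ)/def2-SVP in the gas phase.

What does the remaining level say? Here the computed result is a barrier in electronic energy above the minimum at the reactant end of the path at ωB97M-V/def2-TZVP//B3LYP-D3(BJ)/def2-SVP in the gas phase that comes to 44.7 kcal/mol. With it comes a -51.9 kcal/mol reaction energy in electronic energy between the minima at the two ends of the path at ωB97M-V/def2-TZVP//B3LYP-D3(BJ)/def2-SVP in the gas phase. For the shift of this level, set against B3LYP-D3(BJ)/def2-SVP, ωB97M-V/def2-TZVP//B3LYP-D3(BJ)/def2-SVP raises the barrier, counted from the minimum at the reactant end of the path, by 3.9 kcal/mol, both in electronic energy in the gas phase.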